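Which bonds change in `Fc1c(F)c(F)c([C:1]2=[CH:8][C@@H:6]3O[C@H:7]2[CH:5]=[CH:2]3)c(F)c1F>>Fc1c(F)c(F)c([C:1]#[CH:8])c(F)c1F.o1[cH:6][cH:2][cH:5][cH:7]1`, and how high is its barrier?

Two bonds have to break, C6-C8 and C7-C1, and every other change in this step happens within bonds that already exist. The step drawn here, read from left to right, is a retro-Diels-Alder loss of an alkyne from a 7-oxanorbornadiene to a furan.

Start with the reactant, `Fc1c(F)c(F)c([C:1]2=[CH:8][C@@H:6]3O[C@H:7]2[CH:5]=[CH:2]3)c(F)c1F`. Its carbon skeleton is a six-membered ring that runs C1, C8, C6, C2, C5, C7 and back to C1. One oxygen bridges C6 and C7, so two five-membered rings arise, and each of them holds the oxygen, C6 and C7. The two double bonds of the skeleton are C1-C8 and C2-C5. C1 carries the pentafluorophenyl ring, with a fluorine on each of the five carbons of that ring that bear no other group. C8, C6, C2, C5 and C7 each bear one hydrogen.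

Breaking C6-C8 and C7-C1 cuts the two-carbon unit of C1 and C8 away from the rest of the skeleton. That unit leaves as `[CH:8]#[C:1]c1c(F)c(F)c(F)c(F)c1F`: C1-C8 rises to a triple bond, with the pentafluorophenyl ring on C1 and the hydrogen on C8. The five-membered ring of the oxygen, C6, C2, C5 and C7 stays closed and becomes `[cH:5]1[cH:2][cH:6]o[cH:7]1`: C6-C2 and C5-C7 each rise to a double bond, C2-C5 drops to a single bond, and each of these four carbons keeps its hydrogen.

Counted from the reactant at its lowest located minimum: electronic energies, gas phase, geometries from B3LYP-D3(BJ)/def2-SVP throughout. 37.9 kcal/mol at M06-2X/def2-TZVP, 41.7 kcal/mol at ωB97M-V/def2-TZVP: this step's barrier moves by +3.8 kcal/mol between the two. Its class, 153 steps computed alike, has a median of +3.8 kcal/mol for that change, with eight of ten from +3.4 kcal/mol to +4.3 kcal/mol: this step lies inside that span. What to allow for on a next step of this class computed alike: 0.5 kcal/mol around the barrier at M06-2X/def2-TZVP with the class's median added, as in eight of ten or more of these steps. On this step itself 37.9 kcal/mol with the median added gives 41.7 kcal/mol, 0.0 kcal/mol from the 41.7 kcal/mol at ωB97M-V/def2-TZVP: within that allowance.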